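Question: follow the addition of `CC(=O)/[CH:8]=[N+:3](/C)[O-:2]` to `NC(=O)[CH:9]=[CH2:6]` along its computed path, giving `CC(=O)[C@@H:8]1[N:3](C)[O:2][CH2:6][C@@H:9]1C(N)=O`, and state where the transition state lies and how high it is.

Two bonds have to be made. C8-C9 forms between the carbon end of the first molecule and the substituted alkene carbon. O2-C6 forms between the oxygen that carries the formal negative charge and the methylene end of the alkene. In the drawn structures C8-N3 drops to a single bond, and C9-C6 drops to a single bond as well. No bond is broken outright. The atoms C8, N3, O2, C6 and C9 end up as a ring of five atoms in the product; C8 bears the acetyl group, N3 the methyl group and C9 the primary amide group. At the transition state the reacting atoms form a ring of five atoms, and its shape is exo.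

What remains open is this. How long are the two new contacts at successive places on the path, and what is the energy there? Where on the path does the transition state come? In how many stages do the bonds change? How high is the barrier?

Two conventions are needed for the walk along the path. On energies, what follows is electronic energy at B3LYP-D3(BJ)/def2-SVP in the gas phase wherever nothing else is named, with each barrier counted from the complex of the two partners. On bonding, bond orders are Wiberg bond orders in the IAO basis and charges are IAO charges.

Start near the reactant end and look at the two gaps that have to close, carbon to carbon and oxygen to carbon: at 24% of the stretch of the path in which the bonds change the electronic energy at B3LYP-D3(BJ)/def2-SVP in the gas phase is 8.4 kcal/mol above the complex of the two partners, with C8-C9 at 2.68 Å (bond order 0.08), O2-C6 at 2.30 Å (0.14).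

The next thing to settle is the position of the top of the profile. According to the calculation, the transition state comes at 55% of the stretch of the path in which the bonds change. There the same two distances are the ones to inspect: at 55% of the stretch of the path in which the bonds change the electronic energy at B3LYP-D3(BJ)/def2-SVP in the gas phase is 15.1 kcal/mol above the complex of the two partners, with C8-C9 at 2.30 Å (bond order 0.33), O2-C6 at 1.93 Å (0.46). As to its character, judged by how far the bond changes have come, the transition state is central.

Each new bond can also be asked where it passes the midpoint of its own change. For the carbon-carbon bond, C8-C9 reaches half of its change at 65% of the stretch of the path in which the bonds change. For the oxygen-carbon bond, O2-C6 reaches half of its change at 56% of that stretch. On the number of stages, along the path the bonds change in one stage.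

Now move to the product side of the top and look again at the two closing bonds of the ring: at 76% of the stretch of the path in which the bonds change the electronic energy at B3LYP-D3(BJ)/def2-SVP in the gas phase is 7.6 kcal/mol above the complex of the two partners, with C8-C9 at 2.05 Å (bond order 0.61), O2-C6 at 1.66 Å (0.76).

The height remains. The path's own profile has a barrier of 15.1 kcal/mol in electronic energy above the complex of the two partners at B3LYP-D3(BJ)/def2-SVP in the gas phase. A single-point energy on the same geometries yields a barrier of 16.4 kcal/mol in electronic energy above the complex of the two partners at ωB97M-V/def2-TZVP//B3LYP-D3(BJ)/def2-SVP in the gas phase.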